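I start from the drawing: `CC(=O)O/[CH:4]=[CH:1]/[CH:2]=[CH2:5].O=C1NC(=O)[CH:9]=[CH:7]1>>CC(=O)O[C@H:4]1[CH:1]=[CH:2][CH2:5][C@@H:7]2C(=O)NC(=O)[C@H:9]12`. I read the diene `[CH2:5]=[CH:2]/[CH:1]=[CH:4]/OC(C)=O` along its chain. C4 carries the ester oxygen. C1 and C2 are the two inner carbons. C5 is a bare methylene end and carries no group at all. Next comes the dienophile `O=C1[CH:7]=[CH:9]C(=O)N1`. It is a ring of five atoms, with one nitrogen between two carbonyl groups. C7 and C9 share the double bond, and each is bonded directly to one of those carbonyl groups. I note that the substituted end of the diene is C4.

Now the bonds. Two bonds form: C5-C7 and C4-C9. C1-C4 drops to a single bond. C5-C2 drops to a single bond. C2-C1 rises to a double bond. C7-C9 drops to a single bond. The reacting atoms form a ring of six atoms at the transition state. I settle that and move on.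

Where is the fork? Both paths make the same two bonds, so the fork lies in the name of the path. In the exo transition state the rest of the dienophile's ring, the ring that holds C7 and C9, points away from C2 and C1. In the endo transition state it points towards them. The exo product is `CC(=O)O[C@H]1C=CC[C@@H]2C(=O)NC(=O)[C@H]12`. The endo product is `CC(=O)O[C@@H]1C=CC[C@@H]2C(=O)NC(=O)[C@@H]21`.

What would a forecaster expect from these structures alone? The forecaster reasoned that the endo approach would bring the carbonyl carbons near C1 and C2 and would allow through-space overlap with them. It expected attraction between the flat ring and the diene as well. The forecaster thought that the exo approach would lose these attractions and would gain little relief in return. The ester group on C4 was thought to project away from the ring in the endo approach. No penalty should offset the attraction there. The forecaster argued that the gas phase would leave the attraction between the stacked fragments unscreened. The forecaster expected that the endo path would have the lower barrier, and it guessed a definite size for the gap.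

Energies come next: unless the sentence names something else, read every energy as electronic energy at ωB97M-V/def2-TZVP on geometries from B3LYP-D3(BJ)/def2-SVP in the gas phase and every barrier as measured from the separated molecules.

Concerning the two barriers, the blind forecast that the endo path would have the lower barrier holds: the barrier in electronic energy above the separated molecules at ωB97M-V/def2-TZVP//B3LYP-D3(BJ)/def2-SVP in the gas phase on the endo path, 8.8 kcal/mol, is lower than that on the exo path, 12.6 kcal/mol. The blind forecast of 2.0 kcal/mol for the gap by which the endo path would lie below the other, both barriers taken in electronic energy above the separated molecules at ωB97M-V/def2-TZVP//B3LYP-D3(BJ)/def2-SVP in the gas phase, came out 1.8 kcal/mol too small, which counts as a hit.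

I write down the verdict of the calculation. The endo path is favoured over the exo path, of the paths computed. In numbers, the barrier in electronic energy above the separated molecules at ωB97M-V/def2-TZVP//B3LYP-D3(BJ)/def2-SVP in the gas phase of the endo path lies 3.8 kcal/mol below that of the exo path. I want a second pair of barriers beside that one. The barrier in electronic energy above the separated molecules at B3LYP-D3(BJ)/def2-SVP in the gas phase on the exo path, 5.2 kcal/mol, is higher than that on the endo path, 1.2 kcal/mol.

I look at the product side too. The reaction energy in electronic energy between the separate, relaxed molecules of the two sides at ωB97M-V/def2-TZVP//B3LYP-D3(BJ)/def2-SVP in the gas phase on the exo path, -47.7 kcal/mol, is higher than that on the endo path, -49.8 kcal/mol.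

Now I go to the saddle points themselves. I fix one more convention: the charges are IAO charges and the bond orders are of Wiberg's kind, in the IAO basis, at B3LYP-D3(BJ)/def2-SVP. As for position along the path, the transition state is early in both paths.

I take the exo path. Its two new bonds show lengths of 2.20 Å for C5-C7 and 2.36 Å for C4-C9 at the exo transition state. I take the endo path. Its two new bonds show lengths of 2.14 Å for C5-C7 and 2.41 Å for C4-C9 at the endo transition state.

I set each new bond beside its twin. C5-C7 at the exo transition state, 2.20 Å, is longer than that bond at the endo transition state, 2.14 Å. And the other one: C4-C9 at the endo transition state, 2.41 Å, is longer than that bond at the exo transition state, 2.36 Å.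

What about the charges on the four carbons that bond? The two paths are about the same in the charge on C5, the charge on C4, the charge on C7 and the charge on C9, all at the transition state.

One question remains. Does the C5-C7 distance at the transition state go along with the barrier here?

In this pair the lower barrier in electronic energy above the separated molecules at ωB97M-V/def2-TZVP//B3LYP-D3(BJ)/def2-SVP in the gas phase goes with the shorter C5-C7 distance at the transition state.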